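Reading the groups off the drawing, `CC(=O)[N-:2]/[N+:5](C)=[N:9]/C.C[Se][CH:8]=[CH2:1]>>C[Se][C@@H:8]1[N:2](C(C)=O)[N:5](C)[N:9](C)[CH2:1]1`: N2 carries an acetyl group, N5 and N9 one methyl group each, C8 a methylseleno group and one hydrogen, and C1 is a bare methylene end.

The step drawn here, read from left to right, is a 1,3-dipolar cycloaddition of an azimine to an alkene.

The azimine `C/[N:9]=[N+:5](\C)[N-:2]C(C)=O` is an open chain of three nitrogens, N2, N5 and N9, with N2 as one end and N9 as the other. N2 bears the formal negative charge and N5 the formal positive charge, and a double bond joins N5 to N9. Its partner `[CH2:1]=[CH:8][Se]C` is a neutral alkene, with the double bond between C8 and C1.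

On the product side stands one neutral molecule, `C[Se][C@H:8]1[CH2:1][N:9](C)[N:5](C)[N:2]1C(C)=O`, a saturated five-membered ring of three nitrogens and two carbons. N9-C1 forms, joining the methylated end of the chain to the methylene end of the alkene. N2-C8 forms as well, joining the acetylated end to the carbon that bears selenium. N9-N5 drops to a single bond, and C1-C8 drops to a single bond. The formal charges on N2 and N5 are gone. C8 is drawn with a defined configuration in the product.

Electronic energies in the gas phase are used throughout; a reaction energy is the difference between the separate, relaxed molecules of the two sides; one set of geometries, optimised at B3LYP-D3(BJ)/def2-SVP, serves both levels. This step's reaction energy reads -43.5 kcal/mol at M06-2X/def2-TZVP and -45.7 kcal/mol at ωB97M-V/def2-TZVP; that is a shift of -2.2 kcal/mol. Within the class, over 232 counted steps, the shift has its median at -2.1 kcal/mol; -2.6 kcal/mol to -1.2 kcal/mol holds eight of ten; this step is among those counted and lies inside that span. For a further step of this class, the estimate of the reaction energy at ωB97M-V/def2-TZVP is the value at M06-2X/def2-TZVP less 2.1 kcal/mol, with a margin of 0.9 kcal/mol (how far that span reaches from its median); such a margin covers the move from one level to the other and says nothing of the error left at the second. This step by the rule: -43.5 kcal/mol less 2.1 kcal/mol comes to -45.6 kcal/mol, where ωB97M-V/def2-TZVP gives -45.7 kcal/mol; the two values lie 0.1 kcal/mol apart, inside the margin.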